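How high is the barrier of this step, given that one saddle point can be quoted as several numbers?

Start with the groups on the reacting atoms in `CO/[CH:6]=[CH:7]/CCC/[CH:4]=[CH:8]/[C:3](F)=[CH2:9]>>CO[C@@H:6]1[CH2:9][C:3](F)=[CH:8][C@H:4]2CCC[C@H:7]21`. A methoxy group sits on C6 and a fluorine on C3, while C9 is a bare methylene end. A chain of three methylene carbons links C7 to C4. C9-C6 and C4-C7 form. C6-C7, C9-C3 and C8-C4 each drop to a single bond, and C3-C8 rises to a double bond. The product carries a six-membered ring fused to a five-membered ring.

As drawn, from left to right, this step is an intramolecular Diels-Alder reaction.

The forecaster reasoned that the methoxy group made the C6-C7 double bond electron rich. It reasoned that the fluorine also donated electrons. The forecaster judged the electronic pairing mediocre. It thought the reaction relied on the entropic advantage of the tether and on the concerted path. The forecaster expected a barrier above that of an activated case. It reasoned that turning two pi bonds into two sigma bonds should pay strongly. The forecaster expected the oxygen's lost conjugation and the fused rings to trim that gain.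

Now for the convention behind the numbers: the level is ωB97M-V/def2-TZVP//B3LYP-D3(BJ)/def2-SVP in the gas phase, the energies are given in electronic energy and a barrier is counted from the reactant at its lowest located minimum, unless something else is named. This saddle point has a cis ring fusion. The calculation gives a barrier of 33.5 kcal/mol in electronic energy above the reactant at its lowest located minimum at ωB97M-V/def2-TZVP//B3LYP-D3(BJ)/def2-SVP in the gas phase. The blind forecast of 27.0 kcal/mol for the barrier in electronic energy above the reactant at its lowest located minimum at ωB97M-V/def2-TZVP//B3LYP-D3(BJ)/def2-SVP in the gas phase was 6.5 kcal/mol too low.

Take zero-point energy next: going from electronic energy to electronic energy with zero-point energy at B3LYP-D3(BJ)/def2-SVP in the gas phase moves the barrier, counted from the reactant at its lowest located minimum, by 0.0 kcal/mol: the two values count as about the same. Enthalpy comes with a barrier of 32.4 kcal/mol in enthalpy above the reactant at its lowest located minimum at ωB97M-V/def2-TZVP//B3LYP-D3(BJ)/def2-SVP in the gas phase. Free energy in the harmonic treatment brings a barrier of 36.4 kcal/mol in free energy (harmonic, 1 atm) above the reactant at its lowest located minimum at ωB97M-V/def2-TZVP//B3LYP-D3(BJ)/def2-SVP in the gas phase.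

The treatment of low modes after Grimme gives each vibration an entropy between that of a harmonic oscillator and that of a free rotor, the closer to the rotor the softer the vibration, and it keeps zero-point energy and enthalpy harmonic. With this treatment, the climb comes out as a barrier of 35.2 kcal/mol in free energy (low modes after Grimme, 1 atm) above the reactant at its lowest located minimum at ωB97M-V/def2-TZVP//B3LYP-D3(BJ)/def2-SVP in the gas phase. Changing the standard state yields a barrier of 36.4 kcal/mol in free energy (harmonic, 1 M) above the reactant at its lowest located minimum at ωB97M-V/def2-TZVP//B3LYP-D3(BJ)/def2-SVP in the gas phase, and with the Grimme treatment it yields a barrier of 35.2 kcal/mol in free energy (low modes after Grimme, 1 M) above the reactant at its lowest located minimum at ωB97M-V/def2-TZVP//B3LYP-D3(BJ)/def2-SVP in the gas phase.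

So far every barrier has been counted from the zero named at the outset. The path has a starting point of its own, and from there the count comes to a barrier of 29.8 kcal/mol in electronic energy above the minimum at the reactant end of the path at ωB97M-V/def2-TZVP//B3LYP-D3(BJ)/def2-SVP in the gas phase.

Where does the step lead? The step ends with a reaction energy of -35.5 kcal/mol in electronic energy between the reactant and the product, each at its lowest located minimum at ωB97M-V/def2-TZVP//B3LYP-D3(BJ)/def2-SVP in the gas phase. The blind forecast of -33.0 kcal/mol for the reaction energy in electronic energy between the reactant and the product, each at its lowest located minimum at ωB97M-V/def2-TZVP//B3LYP-D3(BJ)/def2-SVP in the gas phase was 2.5 kcal/mol too high. The path has a reaction energy of -39.3 kcal/mol in electronic energy between the minima at the two ends of the path at ωB97M-V/def2-TZVP//B3LYP-D3(BJ)/def2-SVP in the gas phase. The same path shows a reaction energy of -34.8 kcal/mol in electronic energy between the minima at the two ends of the path at B3LYP-D3(BJ)/def2-SVP in the gas phase.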